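Notes to self on the ring opening `[H]/N=[C:5]1\[NH:9][CH:6]1C(C)(C)N>>[H]/N=[CH:5]/[C:6](C(C)(C)N)=[N:9]\[H]`. What the drawing shows: the reactant `[H]/N=[C:5]1\[NH:9][CH:6]1C(C)(C)N` holds a three-membered ring made of C5, C6 and N9. C5 carries an exocyclic imine nitrogen by a double bond. N9 is a ring nitrogen with one hydrogen of its own. C6 carries H6 and a carbon substituent that bears two methyl groups and an amino group. The product `[H]/[N:9]=[C:6](\[CH:5]=N\[H])C(C)(C)N` is an open chain: the two imine carbons, C5 and C6, are still joined by their single bond.

Bookkeeping between the two drawings. C5-N9 breaks, which opens the ring. C6-H6 breaks and C5-H6 forms, so the hydrogen sits on the neighbouring carbon in the product. C6-N9 rises to a double bond. The reacting atoms H6, C5, C6 and N9 make up a ring of four atoms at the saddle point.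

What would one guess from the structures alone? The forecaster reasoned that stretching the ring bond should build positive character at C5, and it thought that the lone pair of the exocyclic nitrogen would support this. The forecaster pictured negative character gathering on N9. It reasoned that the hydrogen would shift as a hydride-like unit only once this polarisation was developed. The ring bond was thus expected to be the more advanced change at the saddle point, and the new bond from C5 to H6 was expected to be still long there. For the barrier, the forecaster argued that breaking a ring bond and shifting a hydrogen in one step should cost something despite the driving force it expected.

Now the geometry at the saddle point. The calculation gives 1.59 Å for C5-H6 and 1.26 Å for C6-H6 and 2.47 Å for C5-N9 at the transition state. On the ring bond, the forecast of 2.05 Å for C5-N9 came out 0.42 Å too short. On the new bond to hydrogen, the forecast of 1.40 Å for C5-H6 came out 0.19 Å too short.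

How far has each bond come? A word on definitions: the bond orders are of Wiberg's kind, in the IAO basis and the charges are IAO charges, at B3LYP-D3(BJ)/def2-SVP on the data set's geometries. For the ring bond, C5-N9 has made 76% of its change in bond order at the transition state. For the two bonds to hydrogen, C6-H6 has made 43% of its change in bond order, and C5-H6 has made 32% of its change in bond order. On ring bond against new bond: the blind forecast that C5-N9 would be further along than C5-H6 at the transition state holds: C5-N9 is further along than C5-H6 at the transition state. The calculation also gives a bond order of 1.42 for C6-N9 at the transition state. Averaged over the bonds, the three forming and breaking bonds have made 50% of their change in bond order on average, and this is a central transition state.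

Where does the charge sit at that geometry? The calculation finds N9 with a charge of -0.64 e at the transition state and C5 with a charge of 0.18 e. The migrating atom appears as H6 with a charge of 0.13 e.

Now the energies, with the convention: unless something else is named, an energy here is an electronic energy at B3LYP-D3/TZVP in the gas phase, and a barrier is counted from the reactant as the data set optimised it on its own. The energies are the RGD1 data set's own, at B3LYP-D3/TZVP; the set assigned the saddle point to this reaction with a trained classifier and reports no path followed from it at a DFT level; bond orders and charges are ours, at B3LYP-D3(BJ)/def2-SVP on the data set's geometries. How high is the climb? The calculation gives a barrier of 59.8 kcal/mol in electronic energy at B3LYP-D3/TZVP in the gas phase (above the reactant as the data set optimised it on its own). On the barrier: the blind forecast of 32.0 kcal/mol for the barrier in electronic energy at B3LYP-D3/TZVP in the gas phase (above the reactant as the data set optimised it on its own) came out 27.8 kcal/mol too low. For the two sides, the calculation gives a reaction energy of -18.8 kcal/mol in electronic energy at B3LYP-D3/TZVP in the gas phase (between the molecules of the two sides, each as the data set optimised it on its own). For the way back, closing the ring again, the calculation gives a 78.6 kcal/mol reverse barrier in electronic energy at B3LYP-D3/TZVP in the gas phase (above the product as the data set optimised it on its own).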